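Question: which bonds have to be made and broken in `CS[C:3](=[S:9])[O:2][CH2:8][C@H:5](C)c1ccccc1>>CS[C:3]([SH:9])=[O:2].C[C:5](c1ccccc1)=[CH2:8]`, and what barrier does this step have? As drawn, from left to right, this step is a Chugaev elimination.

One bond has to be made, H5-S9, and two have to be broken, H5-C5 and C8-O2. The reactant is one neutral molecule, `CS[C:3](=[S:9])[O:2][CH2:8][C@H:5](C)c1ccccc1`, and every change lies along the chain of atoms that runs from S9 through C3, O2 and C8 to C5, with H5 on C5. S9 is the thione sulfur, joined to C3 by a double bond. C3 is the carbon of the dithiocarbonate group: beside S9 it bears O2 and a methylthio group, and that group stays as it is. O2 links C3 to C8 through two single bonds. C8 is a methylene carbon with two hydrogens of its own, and it is joined to C5. C5 is the one stereocentre of the molecule and bears H5, a methyl group, a phenyl group and C8. H5 is therefore a hydrogen on the carbon next to the one that carries O2.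

At the saddle point the reacting atoms H5, S9, C3, O2, C8 and C5 form a ring of six atoms. C5-C8 rises to a double bond, O2-C3 rises to a double bond, and C3-S9 drops to a single bond. Two molecules result. The alkene `[CH2:8]=[C:5](C)c1ccccc1` has C5 bearing its methyl and phenyl groups and C8 as a terminal methylene, and it has no stereocentre. In `CS[C:3](=[O:2])[SH:9]`, C3 is a carbonyl carbon that keeps the methylthio group, and S9 now carries the former H5.

Gas phase, electronic energies, barriers from the reactant at its lowest located minimum; the geometries come from B3LYP-D3(BJ)/def2-SVP. From B3LYP/def2-SVP to B3LYP-D3(BJ)/def2-SVP this step's barrier goes from 37.0 kcal/mol to 37.9 kcal/mol: by +0.9 kcal/mol. Over 94 steps of the class, computed alike, that change has a median of -0.5 kcal/mol; its middle eight tenths run from -1.6 kcal/mol to +0.8 kcal/mol: this step lies over the upper end of that span. Between B3LYP/def2-SVP and B3LYP-D3(BJ)/def2-SVP the class's median move is small, -0.5 kcal/mol: on a next step of this class computed alike it is the allowance that counts: 1.3 kcal/mol around the barrier at B3LYP/def2-SVP with the median added, as in eight of ten or more of these steps. For this step the sum did not come within the allowance: 36.5 kcal/mol, 1.4 kcal/mol from its barrier at B3LYP-D3(BJ)/def2-SVP; taken as it is, the barrier at B3LYP/def2-SVP misses that at B3LYP-D3(BJ)/def2-SVP by 0.9 kcal/mol; this step is itself among the 94 steps counted.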